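A: The forecaster thought of the pyridone as a shuttle for protons on seeing `C(F)(F)(CO[C@@]([C@@H](NC1=CC(=O)C(=CC1=O)OC)CO)([NH2+:1]CCC)[O-:9])F.[nH:6]1[c:7](=[O:4])cccc1>>C(F)(CO[C@@]([C@H](CO)NC1C(C=C(C(=O)C=1)OC)=O)([NH:1]CCC)[OH:9])(F)F.[OH:4][c:7]1cccc[n:6]1`.

B: What has to change in those structures?

A: The substrate carries H1 on a positively charged N1, and its O9 bears the negative charge. The pyridone carries H6 on N6 and has O4 doubly bonded to C7. N1-H1 and N6-H6 break, while O9-H6 and H1-O4 form. O4-C7 falls to a single bond.

A: What happens here is a proton relay through 2-pyridone which converts a zwitterionic tetrahedral adduct into the neutral form.

B: What did the forecaster make of the energy?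

A: The forecaster reasoned that in the gas phase the separated charges should make the substrate a high-energy species. It expected their neutralisation to release far more energy than the tautomer change of the pyridone should cost. The forecaster reasoned that so strong a driving force should make the transition state early. It expected zero-point and thermal corrections to erase much of the electronic barrier for moving hydrogens.

B: And the two bonds that break?

A: The forecaster judged the naked alkoxide to be the most demanding site. It expected N6-H6 to be well stretched at the saddle point. The forecaster reasoned that O4 should gain basicity as N6 lost H6. N1-H1 should be stretched less, though clearly beyond a normal bond.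

B: What does the calculation rest on?

A: The origin of the coordinates and energies is a neural network potential, OrbMol v2. Barriers count from the minimum on the reactant side, as gas-phase free energy (298 K and 1 atm, low modes after Grimme); at the start of the path the molecules lie together as a single complex.

B: What energy separates the two sides?

A: The calculation gives a reaction energy that comes to -2.1 kcal/mol between the minima at either end, with the products together as one complex. At this level, and between these minima, the driving force is weaker than the forecaster expected.

B: How high is the saddle point?

A: The step has a barrier of 2.1 kcal/mol. The blind guess of 2.5 kcal/mol for the barrier turned out 0.4 kcal/mol too high. The barrier is counted from a single arrangement and conformer of the partners, and a lower one may exist.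

B: What do the forming bonds look like?

A: H1-O4 at the saddle point, 1.29 Å, is longer than O9-H6, 1.19 Å. The products carry O9-H6 measuring 0.99 Å in the path's last minimum and H1-O4 measuring 1.00 Å at the path's product end.

B: How far have the bonds changed at the transition state?

A: GFN2-xTB provided the Wiberg bond orders. The forming bonds carry a bond order of 0.45 for O9-H6 at the transition state and a bond order of 0.36 for H1-O4. The breaking bonds carry a bond order of 0.52 for N1-H1 and a bond order of 0.42 for N6-H6. The ring carbon C7 and its oxygen share a bond order of 1.33 for O4-C7.

B: What are the lengths around N1?

A: The computation gives N1-H1 measuring 1.05 Å at the path's start and N1-H1 measuring 1.21 Å in the transition state. The forecast of 1.20 Å for N1-H1 proved 0.01 Å too short.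

B: And around N6?

A: The optimised structures have N6-H6 measuring 1.05 Å at the start of the path and N6-H6 measuring 1.29 Å in the transition state. The forecast of 1.35 Å for N6-H6 lay 0.06 Å too long. The potential was built to copy ωB97M-V in def2-TZVPD. The energy of the saddle point was lowered by three tenths of a kcal/mol, a shift fitted to DFT on like steps.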